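What could the forecaster see, and what could it not? It had the structures and the bonds that change, while every computed number stayed hidden from it. The step is drawn as `C1CC1CO[c:4]1c(OC(F)F)cc[c:1](-c2ccnc3cc(-c4cccc(c4)NC#N)nn23)[cH:5]1.[CH3:3]>>C1C(CO[C:4]2[C@@H:5]([CH3:3])[C:1](C=CC=2OC(F)F)c2ccnc3cc(nn32)-c2cccc(c2)NC#N)C1`. In the reactant, C5 carries a hydrogen and sits in the ring between C1, which bears the fused ring system, and C4, which bears the cyclopropylmethoxy group. In the product, C5 holds the methyl carbon C3 as well. The new bond C5-C3 forms, and C1-C5 and C4-C5 drop to single bonds. The drawing shows an addition of a small carbon radical to a ring carbon of a six-membered aromatic ring.

A drawing gives neither an energy nor a distance at the transition state. So two things have to be known: how high the barrier is, and how long C5-C3 is at that point.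

The forecaster reasoned that the new carbon-carbon bond would outweigh what the ring would give up, and it expected a transition state close to the reactants. The forecaster expected the unpaired spin on C1 to spread into the fused ring system, and it thought this would ease the barrier relative to plain benzene. The forecaster thought the groups on either side of C5 would cost something. The forecaster concluded that the spreading of spin would outweigh that cost, and that the barrier should sit slightly under that of an unsubstituted arene. The forecaster pictured a long forming bond, with C5 only beginning to pyramidalise.

What, then, stands behind any number that follows? Barriers start from the separated molecules, in gas-phase electronic energy. Both energies and geometries were computed with a neural network potential, OrbMol v2.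

How high is the climb? For the addition of C3 to C5, the calculation arrives at a 5.9 kcal/mol barrier. The blind forecast of 7.0 kcal/mol for the barrier came out 1.1 kcal/mol too high. A single initial conformer lies behind the barrier.

And what does the step deliver once it is complete? Its balance is a -20.3 kcal/mol reaction energy between the separate, relaxed molecules of the two sides.

Next come the two ring bonds at C5, where the drawing alone cannot say how much they change. The ring shows a C1-C5 length of 1.39 Å at the path's reactant end and C4-C5 at 1.38 Å at the path's start. Next stand C1-C5 at 1.42 Å at the saddle and C4-C5 at 1.41 Å at the transition state. Then come C1-C5 at 1.50 Å at the end of the path and C4-C5 at 1.50 Å at the end of the path.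

That leaves the second question, the length of the new bond. The optimised structures have a C5-C3 length of 1.55 Å at the path's product end, set against C5-C3 at 2.20 Å at the saddle. The forecast of 2.30 Å for C5-C3 came out 0.10 Å too long. The potential was built to copy ωB97M-V in def2-TZVPD. To match DFT on steps of this kind, the energy of the separated reactants was raised by four tenths of a kcal/mol.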